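Across all three steps every atom keeps the bonding partners it started with, and the start and end forms are drawn alike. Each shows a turn about the carbon-nitrogen bond in an N-aryl amide. In each case one carbonyl carbon and one amide nitrogen form the axis, and the nitrogen carries a hydrogen and an aromatic ring carbon. A neural network potential named OrbMol v2 gave structures and energies. As you go through the drawings, keep your eye on the atoms beside the carbonyl oxygen and on the bond that forms the axis.

Start with `N#Cc1c(-c2ccccc2)n[c:3]([NH:4][C:1](c2ccc[o:5]2)=[O:2])nc1-c1ccccc1`, compound P. Here C1 is double-bonded to O2 and also carries a furan ring, attached at the ring carbon next to O5. N4 carries H4 and C3, and C3 lies between the two nitrogens of a pyrimidine ring that bears two phenyl groups and a nitrile. What trades places? C3 and H4 of compound P trade places: C3 is on the side of O2 in the first minimum, H4 in the second minimum. And the axis? C1-N4 of compound P reads 1.44 Å in the transition state, against 1.39 Å in the first minimum and 1.39 Å in the second minimum. H4···O5 of compound P goes from 2.2 Å in the first minimum to 2.8 Å at the saddle point and to 3.7 Å in the second minimum.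

Now take `[H]/N=C(/N)c1cccc(-n2nc(C(F)(F)F)cc2[C:7]([NH:8][c:9]2ccc(-n3cnc4ccccc43)cc2F)=[O:10])c1`, compound Q. Its C7 carries O10 and a pyrazole ring, which also holds a trifluoromethyl group and, on a ring nitrogen, a phenyl ring with an amidine group. N8 carries H8 and C9, a carbon of a benzene ring with fluorine on a neighbouring carbon and a benzimidazole, attached through nitrogen, on the carbon opposite C9. The side of O10 of compound Q is held by C9 in the first minimum and by H8 in the second minimum. C7-N8 of compound Q reads 1.45 Å in the transition structure, against 1.36 Å in the first minimum and 1.37 Å in the second minimum. Does anything else turn? N8-C9 of compound Q turns as well on the way. OrbMol v2 approximates ωB97M-V in def2-TZVPD.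

The third drawing is `CC1(C)Cc2c(s[c:13]([NH:16][C:12](C(C)(C)O)=[O:14])c2C(N)=O)C(C)(C)O1`, compound R. Its C12 carries O14 and a carbon bearing two methyl groups and a hydroxyl group. N16 carries H16 and C13, a thiophene carbon beside the sulfur. The neighbouring thiophene carbon holds a primary amide, and the thiophene is fused to a ring containing one oxygen and two carbons that each bear two methyl groups. The side of O14 of compound R is held by C13 in the first minimum and by H16 in the second minimum. C12-N16 of compound R reads 1.43 Å at the saddle point, against 1.36 Å in the first minimum and 1.37 Å in the second minimum. A turn about C13-N16 of compound R comes with the motion. Each molecule has one located transition state here, and more may exist.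

How do the three barriers rank? Barriers count from the starting form, as gas-phase electronic energy. First you meet a 9.1 kcal/mol barrier for compound P. A single starting conformer stands behind each barrier. The end minus the start of compound P comes to 0.9 kcal/mol, and the two count as level. Next stands a climb of 14.5 kcal/mol to the saddle point for compound Q. The step of compound Q ends 3.4 kcal/mol above its start. Last comes a barrier of 19.6 kcal/mol for compound R. Counted from the start, the final form of compound R is 12.7 kcal/mol higher. From the lowest barrier to the highest the order is compound P, compound Q, compound R. Look back at the drawings: a furan sits on the first carbonyl, a pyrazole on the second, and a hydroxyl-bearing carbon on the third. These molecules differ in more than the groups next to the axis.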